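`c1ccc([C@H:5]2[CH:1]=[CH:8][O:7]2)nc1`

A pyridine ring, joined through the carbon next to its nitrogen, sits on C5 in the reaction `c1ccc([C@H:5]2[CH:1]=[CH:8][O:7]2)nc1>>c1ccc(/[CH:5]=[CH:1]/[CH:8]=[O:7])nc1`, and a hydrogen completes that carbon. The next ring atom, C1, bears one hydrogen, as does C8 beyond it, and the oxygen O7 closes the ring between C8 and C5. The reactant is a four-membered ring of three carbons and one oxygen, with one carbon-carbon double bond in the ring and one stereocentre. That double bond joins C1 and C8, and the stereocentre is C5, the one saturated ring carbon. The reaction is a ring opening: O7-C5 breaks, and the ring is lost. In the same step, C1-C5 rises to a double bond, C8-C1 drops to a single bond, and O7-C8 rises to a double bond. What is new in the open-chain product is an aldehyde group at C8 and an (E) double bond whose ends carry the pyridine ring on C5 and the aldehyde carbon on C1; C5 is no longer a stereocentre.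

We have computed 54 reactions of this reaction's class ourselves and counted them into a card (the numbers of one class's reactions, counted together); as drawn, each of them is a four-electron ring opening of a 2H-oxete; they all start from a 2H-oxete with a group at position 2, the saturated carbon, a 3-methyl or 4-methyl-2H-oxete with a group at position 2, a 2-methyl-2H-oxete with a group at position 3 or 4, or a 2H-oxete with a trifluoromethyl group at position 4 and a group at position 2; for each the path counted is the one that forms the new stereogenic double bond in the (E) form. The level is ωB97M-V/def2-TZVP//B3LYP-D3(BJ)/def2-SVP in the gas phase, the energies are electronic, and a barrier counts from the minimum at the reactant end of the path. Half of the card's barriers lie under 21.2 kcal/mol, half over it; the middle eight tenths reach from 15.2 kcal/mol to 27.5 kcal/mol. The card's test on itself: each member is left out in turn and given the median of the others; the mean absolute error is 3.9 kcal/mol, and 31% of the estimates lie within two kcal/mol. The other members' median gives this reaction 21.1 kcal/mol. 23.7 kcal/mol is the barrier from this reaction's own calculation. Against the card's middle eight tenths this barrier lies inside the span. The estimate missed by 2.6 kcal/mol, too low; that is smaller than the card's mean error of 3.9 kcal/mol. At the saddle point, the card has O7-C5 between 1.96 Å and 2.01 Å in eight of ten reactions and estimates 1.98 Å; calculated: 1.97 Å.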